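In `C[C:3]#[C:8]c1ccc(Br)cc1` a 4-bromophenyl ring sits directly on C8 and a methyl group sits on C3, while `[CH2-:9][N+:5]#[C:2]CC` carries an ethyl group on C2 and has its methylene end at C9. The other alkyne, `C[C:3]#[C:8]CC#N`, keeps the methyl group on C3 and bears a cyanomethyl group on C8, with a methylene between the cyano group and the triple bond. The varied group stands on an atom that gains a bond: in `CC[C:2]#[N+:5][CH2-:9].C[C:3]#[C:8]c1ccc(Br)cc1>>CC[C:2]1=[N:5][CH2:9][C:3](C)=[C:8]1c1ccc(Br)cc1`, C2-C8 and C9-C3 form in the same step. The product `CCC1=NCC(C)=C1c1ccc(Br)cc1` holds a five-membered ring.

The forecaster reasoned that the aryl ring would conjugate with the triple bond and would lower the empty orbital of the alkyne. That orbital would have its larger coefficient on C3, the atom that C9 should attack. The forecaster thought that the cyano group could pull only inductively across its methylene and that the alkyne would keep a high empty orbital. The forecaster concluded that the 4-bromophenyl member would have the lower barrier, and it guessed a size for the gap.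

Energies are given in electronic energy at ωB97M-V/def2-TZVP//B3LYP-D3(BJ)/def2-SVP in the gas phase and a barrier is counted from the complex of the two partners, unless something else is named. The blind forecast that the 4-bromophenyl member would have the lower barrier does not hold: the barrier in electronic energy above the complex of the two partners at ωB97M-V/def2-TZVP//B3LYP-D3(BJ)/def2-SVP in the gas phase for the cyanomethyl member, 12.8 kcal/mol, is lower than that for the 4-bromophenyl member, 14.3 kcal/mol. On the size of the gap, the blind forecast of 2.5 kcal/mol for the gap by which the 4-bromophenyl member would lie below the other, both barriers taken in electronic energy above the complex of the two partners at ωB97M-V/def2-TZVP//B3LYP-D3(BJ)/def2-SVP in the gas phase, came out 4.0 kcal/mol too large. Set side by side, the barrier in electronic energy above the complex of the two partners at ωB97M-V/def2-TZVP//B3LYP-D3(BJ)/def2-SVP in the gas phase of the 4-bromophenyl member lies 1.5 kcal/mol above that of the cyanomethyl member.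

The bond at the varied carbon is C2-C8, and its partner in the ring closure is C9-C3. For their lengths, C2-C8 at the transition state of the 4-bromophenyl member, 2.47 Å, and C9-C3, 2.47 Å, are about the same; likewise, C2-C8 at the transition state of the cyanomethyl member, 2.46 Å, and C9-C3, 2.48 Å, are about the same. By bond order is meant the Wiberg bond order in the IAO basis, by charge the IAO charge, at B3LYP-D3(BJ)/def2-SVP. C9-C3 and C2-C8 are about equally far along at the transition state of the cyanomethyl member. The transition state is early in both members. Across the pair, the two members are about the same in the C2-C8 distance, the C9-C3 distance, the charge on C8 and the charge on C3, all at the transition state.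

The two ends of `[CH2-:9][N+:5]#[C:2]CC`, C2 and C9, carry the same groups in both reactions. At the one end, the charge on C2 at the transition state of the 4-bromophenyl member, 0.08 e, is more positive than that at the transition state of the cyanomethyl member, 0.04 e; at the other, the charge on C9 at the transition state of the 4-bromophenyl member, -0.28 e, is more negative than that at the transition state of the cyanomethyl member, -0.25 e.

The path ends at the ring products `CCC1=NCC(C)=C1CC#N` and `CCC1=NCC(C)=C1c1ccc(Br)cc1`, and the reaction energy in electronic energy between the minima at the two ends of the path at ωB97M-V/def2-TZVP//B3LYP-D3(BJ)/def2-SVP in the gas phase for the cyanomethyl member, -91.9 kcal/mol, is lower than that for the 4-bromophenyl member, -89.2 kcal/mol. Each barrier also has a value at the level of the geometries. There the 4-bromophenyl member shows a barrier of 13.1 kcal/mol in electronic energy above the complex of the two partners at B3LYP-D3(BJ)/def2-SVP in the gas phase for the 4-bromophenyl member. The cyanomethyl member shows a barrier of 11.7 kcal/mol in electronic energy above the complex of the two partners at B3LYP-D3(BJ)/def2-SVP in the gas phase for the cyanomethyl member.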